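A: How high is the barrier of the step `CC1(C(/C=C/C(=C/C=C/C(=C)[C@H](C)[C:4](=O)[O-:2])C)=C(C)CCC1)C.c1c(F)ccc(c1)[CH2:5][Br:8]>>c1c(ccc(c1)[CH2:5][O:2][C:4]([C@@H](C)C(=C)/C=C/C=C(/C=C/C1=C(CCCC1(C)C)C)C)=O)F.[Br-:8]`?

B: Read the drawing before anything else. Which bonds change?

A: O2-C5 forms and C5-Br8 breaks. O2 is an oxygen of the carboxylate on the substrate, and it bears the formal negative charge; C4 carries it and a second oxygen. C5 is the methylene carbon of the fluorobenzyl bromide, bonded to Br8 and to the ring, with fluorine para to it.

B: What is attached to C4?

A: A stereocentre with a methyl group and a long unsaturated chain, which ends in a six-membered ring.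

A: What happens here is an SN2 attack on an alkyl halide by a carboxylate.

B: How long are O2-C5 and C5-Br8 in the transition structure?

A: The computed structure shows lengths of 2.09 Å for O2-C5 and 2.47 Å for C5-Br8 at the transition state. Beside these stand C5-Br8 at 1.98 Å at the reactant end and O2-C5 at 1.46 Å at the product end.

B: Lengths leave open what the electrons do. What else describes these bonds there?

A: Note that the charges and the Wiberg bond orders were computed with GFN2-xTB. The computation finds an O2-C5 bond order of 0.28 at the transition state and a C5-Br8 bond order of 0.50.

B: And C4-O2, inside the carboxylate?

A: That bond shows a C4-O2 bond order of 1.40.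

B: Which partner gives up electrons?

A: The substrate has given up charge at the transition state, and the fluorobenzyl bromide has taken up charge at the saddle point.

B: Back to the opening question, then. How high?

A: For the height, barriers start from the two partners' complex, as gas-phase free energy (Grimme's treatment of low modes, at 298 K and 1 atm), except where stated. Both energies and geometries were obtained with a neural network potential named OrbMol v2. The calculation gives this step a 14.1 kcal/mol barrier. The path was followed from one initial conformer. The potential was built to copy ωB97M-V in def2-TZVPD.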